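The diene `[CH2:1]=[CH:3]/[CH:5]=[CH:7]/F` has two different ends: C7 bears a fluorine, and C1 is a methylene end. Along its chain run C1, C3, C5 and C7, with double bonds at C1-C3 and C5-C7 and a single bond at C3-C5. Its partner `[CH2:6]=[C:4](F)C(=O)OC` carries a fluorine and the ester group, both on C4, and the other carbon of its double bond, C6, is again a methylene end. Two carbon-carbon bonds form, and a ring of six atoms closes. C1-C3 and C5-C7 drop to single bonds, C3-C5 rises to a double bond, and C4-C6 drops to a single bond.

The ends can pair in two ways. In the meta pairing, C1-C4 and C7-C6 form, as in `F/[CH:7]=[CH:5]/[CH:3]=[CH2:1].COC(=O)[C:4](F)=[CH2:6]>>COC(=O)[C@@:4]1(F)[CH2:1][CH:3]=[CH:5][C@@H:7](F)[CH2:6]1`. In the ortho pairing, C1-C6 and C7-C4 form, as in `F/[CH:7]=[CH:5]/[CH:3]=[CH2:1].COC(=O)[C:4](F)=[CH2:6]>>COC(=O)[C@:4]1(F)[C@H:7](F)[CH:5]=[CH:3][CH2:1][CH2:6]1`. Each pairing then goes by two names, endo and exo: the endo meta path leads to `COC(=O)[C@@]1(F)CC=C[C@@H](F)C1`, the exo meta path to `COC(=O)[C@@]1(F)CC=C[C@H](F)C1`, the exo ortho path to `COC(=O)[C@]1(F)CCC=C[C@H]1F` and the endo ortho path to `COC(=O)[C@@]1(F)CCC=C[C@H]1F`.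

The forecaster reasoned that the fluorine on C7 would donate into the diene and make C1 its most nucleophilic carbon. It reasoned that the ester group would make C6 the most electrophilic carbon of the partner. The forecaster argued that pairing C1 with C6 would favour the ortho paths. The forecaster expected that the meta paths would gain nothing from their mismatched ends and would lie higher. The forecaster thought that the ester carbonyl would gain a stabilizing overlap in the endo arrangement of either pairing. It reasoned that the exo ortho path would also suffer a mild repulsion between the two fluorines. The forecaster judged that both ortho paths would lie below both meta paths and that endo would lie below exo within each pairing.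

What follows is electronic energy at ωB97M-V/def2-TZVP on geometries from B3LYP-D3(BJ)/def2-SVP in the gas phase wherever nothing else is named, with each barrier counted from the separated molecules. On the ordering of the four paths, the blind forecast that the barriers would rise in the order the endo ortho path, the exo ortho path, the endo meta path and the exo meta path stays open: the calculation does not settle it: in rising order of the barrier in electronic energy above the separated molecules at ωB97M-V/def2-TZVP//B3LYP-D3(BJ)/def2-SVP in the gas phase: the endo ortho path, 18.7 kcal/mol, and the exo meta path, 18.7 kcal/mol, and the exo ortho path, 18.7 kcal/mol, and the endo meta path, 18.8 kcal/mol, about the same.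

Charges are IAO charges and bond orders are Wiberg bond orders in the IAO basis, at B3LYP-D3(BJ)/def2-SVP. Each of the four transition states holds the reacting atoms in a ring of six atoms and has the ester carbonyl group s-cis to the reacting C4-C6 double bond. The next question concerns the two new bonds on each path. On the meta side, C7-C6 at the transition state of the endo meta path, 2.11 Å, is shorter than C1-C4, 2.40 Å. The same two contacts appear in the exo meta structure, where C1-C4 at the transition state of the exo meta path, 2.39 Å, is longer than C7-C6, 2.12 Å. Turning to the ortho side, C7-C4 at the transition state of the exo ortho path, 2.47 Å, is longer than C1-C6, 2.08 Å. For the endo ortho structure, C7-C4 at the transition state of the endo ortho path, 2.50 Å, is longer than C1-C6, 2.05 Å.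

The series as a whole shows a range of 0.1 kcal/mol between the lowest and the highest value of the barrier in electronic energy above the separated molecules at ωB97M-V/def2-TZVP//B3LYP-D3(BJ)/def2-SVP in the gas phase in the series. Two of the paths, endo ortho and exo meta, invite a direct comparison. The barrier in electronic energy above the separated molecules at ωB97M-V/def2-TZVP//B3LYP-D3(BJ)/def2-SVP in the gas phase of the exo meta path and that of the endo ortho path lie 0.0 kcal/mol apart, which counts as about the same. For this pair, the endo ortho path and the exo meta path lie too close to name a winner.

The saddle points can still be told apart by their structures. Along the reaction path, the transition state is early in all four paths. On the ortho side, at the transition state of the endo ortho path, C1-C6 is further along than C7-C4. In the exo structure of that pairing, C1-C6 is further along than C7-C4 at the transition state of the exo ortho path.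

The charges on the four ring-forming carbons give a second view, here for the two endo structures. The methylene end C1 carries a charge of -0.27 e on C1 at the transition state of the endo meta path, beside a charge of -0.25 e on C1 at the transition state of the endo ortho path. The methylene end C6 carries a charge of -0.30 e on C6 at the transition state of the endo meta path, beside a charge of -0.27 e on C6 at the transition state of the endo ortho path. The ester-bearing C4 carries a charge of 0.23 e on C4 at the transition state of the endo meta path, beside a charge of 0.20 e on C4 at the transition state of the endo ortho path. The fluorine-bearing C7 carries a charge of 0.19 e on C7 at the transition state of the endo meta path, beside a charge of 0.16 e on C7 at the transition state of the endo ortho path.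

Beyond the saddle points stand the four ring products. For `COC(=O)[C@@]1(F)CC=C[C@@H](F)C1` the calculation has a reaction energy on the endo meta path of -50.1 kcal/mol in electronic energy between the separate, relaxed molecules of the two sides at ωB97M-V/def2-TZVP//B3LYP-D3(BJ)/def2-SVP in the gas phase. The product `COC(=O)[C@@]1(F)CC=C[C@H](F)C1` comes to a reaction energy on the exo meta path of -49.5 kcal/mol in electronic energy between the separate, relaxed molecules of the two sides at ωB97M-V/def2-TZVP//B3LYP-D3(BJ)/def2-SVP in the gas phase. On the ortho side, `COC(=O)[C@]1(F)CCC=C[C@H]1F` shows a reaction energy on the exo ortho path of -47.6 kcal/mol in electronic energy between the separate, relaxed molecules of the two sides at ωB97M-V/def2-TZVP//B3LYP-D3(BJ)/def2-SVP in the gas phase. Its partner `COC(=O)[C@@]1(F)CCC=C[C@H]1F` has a reaction energy on the endo ortho path of -48.6 kcal/mol in electronic energy between the separate, relaxed molecules of the two sides at ωB97M-V/def2-TZVP//B3LYP-D3(BJ)/def2-SVP in the gas phase.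

A second set of barriers belongs to the same four saddle points. The meta pairing shows a barrier on the endo meta path of 11.7 kcal/mol in electronic energy above the separated molecules at B3LYP-D3(BJ)/def2-SVP in the gas phase. Beside it stands a barrier on the exo meta path of 12.3 kcal/mol in electronic energy above the separated molecules at B3LYP-D3(BJ)/def2-SVP in the gas phase. The ortho pairing shows a barrier on the exo ortho path of 11.7 kcal/mol in electronic energy above the separated molecules at B3LYP-D3(BJ)/def2-SVP in the gas phase. Beside that stands a barrier on the endo ortho path of 10.6 kcal/mol in electronic energy above the separated molecules at B3LYP-D3(BJ)/def2-SVP in the gas phase.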